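Which bonds change, and between which atoms, in the step `c1c[c:7]([S@@+:5]([CH2-:6])[CH2:9][CH3:3])ccn1>>c1c[c:7]([S:5][CH3:6])ccn1.[CH2:9]=[CH2:3]`?

S5 bears a positive formal charge and three carbon groups: a pyridine ring joined at C7, the carbon opposite the ring nitrogen; the methylene carbon C6, which bears a negative formal charge; and an ethyl group joined through C9. C9 is the methylene carbon of that ethyl group, and C3 is its methyl carbon, which holds H3 among its three hydrogens. The step drawn here, read from left to right, is an alpha',beta elimination of a free sulfonium ylide over five centres, the ylide carbon taking the beta hydrogen, giving an alkene and a sulfide.

The hydrogen H3 is the atom that moves: C3-H3 breaks and H3-C6 forms. C9-S5 breaks as well, which parts the two ethyl carbons from the sulfur. C3-C9 rises to a double bond. The products are new in these respects: C3 and C9 are the two methylene ends of ethene, each bearing two hydrogens; C6 is a methyl carbon bearing the former H3; and S5 is the neutral sulfur of a sulfide, with both formal charges gone.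

The two barriers are taken from the reactant at its lowest located minimum; one level serves throughout, B3LYP-D3(BJ)/def2-SVP in the gas phase, for geometries and harmonic frequencies too; in this class one molecule passes through the saddle point. At absolute zero the vibrations still hold energy, the zero-point energy; its change up to the saddle point corrects the electronic barrier. This step has an electronic barrier of 11.2 kcal/mol; with zero-point energy it stands at 8.9 kcal/mol: a correction of -2.3 kcal/mol. 62 of this class's steps give a median correction of -2.2 kcal/mol; their middle four fifths span -2.4 kcal/mol to -1.9 kcal/mol; the step told here lies inside that range. A margin of 0.3 kcal/mol around the electronic barrier less 2.2 kcal/mol took in at least four in five of these steps: keep it for a further step. Applied here the rule yields 9.0 kcal/mol, the calculation 8.9 kcal/mol; that leaves 0.1 kcal/mol, which is inside the margin. B3LYP-D3(BJ)/def2-SVP puts this step's electronic barrier too low: on the same geometries ωB97M-V/def2-TZVP gives 20.6 kcal/mol.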